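`C[N+:9]([C-:6](c1ccccc1)[CH:3]=[CH2:2])=[CH2:5]`

The reaction as drawn carries a phenyl group on C6 and a methyl group on N9: `C[N+:9]([C-:6](c1ccccc1)[CH:3]=[CH2:2])=[CH2:5]>>C[N:9]1[C:6](c2ccccc2)=[CH:3][CH2:2][CH2:5]1`. As drawn, from left to right, this step is a 1,5-electrocyclisation of a C-vinyl azomethine ylide.

What is the reactant? It is an open chain of five atoms, C5, N9, C6, C3 and C2, with its two substituents on the interior atoms N9 and C6. C5 is a methylene end, joined to N9 by a double bond. N9 bears the formal positive charge and has three neighbours: C5, C6 and the methyl group. C6 bears the formal negative charge and has three neighbours as well: N9, C3 and the phenyl group. C3 carries one hydrogen and a double bond to C2, the other methylene end.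

Which atoms meet? The chain ends do. C5 and C2 each carry two hydrogens and no other group, and they are joined to each other in the product.

Which bonds change? Four of them do. C5-C2 forms. C6-C3 rises to a double bond. N9-C5 drops to a single bond, and C3-C2 drops to a single bond as well. No bond breaks, and the phenyl and methyl groups keep their places on C6 and N9.

What is new in the product? The product `C[N:9]1[CH2:5][CH2:2][CH:3]=[C:6]1c1ccccc1` is a five-membered ring with one nitrogen. C6 now bears the phenyl group and a ring double bond to C3, and N9 bears the methyl group and no formal charge. C6 has lost its formal charge too.

Barriers from the reactant at its lowest located minimum, in electronic energy, in the gas phase, on geometries optimised at B3LYP-D3(BJ)/def2-SVP.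

10.5 kcal/mol at B3LYP-D3(BJ)/def2-SVP, 8.8 kcal/mol at ωB97M-V/def2-TZVP: this step's barrier moves by -1.7 kcal/mol between the two. That move has a median of -1.6 kcal/mol in its class (93 steps computed alike) and runs from -1.9 kcal/mol to -0.6 kcal/mol in eight of ten: this step lies inside that span. What to allow for on a next step of this class computed alike: 1.0 kcal/mol around the barrier at B3LYP-D3(BJ)/def2-SVP with the class's median added, as in eight of ten or more of these steps. For this step too the sum came within the allowance: 8.9 kcal/mol, 0.1 kcal/mol from its barrier at ωB97M-V/def2-TZVP; without the median added the miss is 1.7 kcal/mol; this step is one of the 93 steps counted.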